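`COC[N:8]=[N+:2]=[N-:4].CC(=O)c1ccc([C:6]#[CH:9])cc1`

Let us put the ring of five reacting atoms at the saddle point on the board, N8, N2, N4, C6 and C9, and write the whole reaction next to it: `COC[N:8]=[N+:2]=[N-:4].CC(=O)c1ccc([C:6]#[CH:9])cc1>>COC[n:8]1[n:2][n:4][c:6](-c2ccc(C(C)=O)cc2)[cH:9]1`. On the left we have a chain of three nitrogens, N8, N2 and N4, with the methoxymethyl group on N8. Its partner carries a carbon-carbon triple bond between C6 and C9. C9 bears a hydrogen, and C6 bears a benzene ring with an acetyl group at the opposite ring position. Two bonds form, N8-C9 and N4-C6, and these close the ring of the product. The step drawn here, read from left to right, is a 1,3-dipolar cycloaddition of an azide to an alkyne.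

We take the saddle point and the minima on both sides as optimised at B3LYP-D3(BJ)/def2-SVP. Every other level on our board is a single point on those geometries. Three questions stay open. How high is the barrier at the level of the geometries? What does each single point give for the same saddle point? And how far apart do these levels stand?

Before we write any energy down, we fix the convention: energies are given in electronic energy at B3LYP-D3(BJ)/def2-SVP in the gas phase and a barrier is counted from the separated molecules, unless something else is named. We start with the level of the geometries. The calculation gives a 14.3 kcal/mol barrier in electronic energy above the separated molecules at B3LYP-D3(BJ)/def2-SVP in the gas phase. Our next single point keeps the basis set and leaves out the dispersion term. Here we have a 20.6 kcal/mol barrier in electronic energy above the separated molecules at B3LYP/def2-SVP//B3LYP-D3(BJ)/def2-SVP in the gas phase. Then we change the basis set as well. That single point comes out with a 19.7 kcal/mol barrier in electronic energy above the separated molecules at B3LYP/6-31G(d)//B3LYP-D3(BJ)/def2-SVP in the gas phase.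

Now the reaction energies, in the same order. For the level of the geometries, we write down a reaction energy that comes to -75.9 kcal/mol in electronic energy between the separate, relaxed molecules of the two sides at B3LYP-D3(BJ)/def2-SVP in the gas phase. The single point that leaves out the dispersion term has a reaction energy that comes to -70.0 kcal/mol in electronic energy between the separate, relaxed molecules of the two sides at B3LYP/def2-SVP//B3LYP-D3(BJ)/def2-SVP in the gas phase. The one with the other basis set has a reaction energy that comes to -70.7 kcal/mol in electronic energy between the separate, relaxed molecules of the two sides at B3LYP/6-31G(d)//B3LYP-D3(BJ)/def2-SVP in the gas phase.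

Back to the saddle point, and to the distance between levels. What does the dispersion term contribute to the barrier? At B3LYP-D3(BJ)/def2-SVP, in electronic energy, the D3(BJ) dispersion term lowers the barrier, counted from the separated molecules, by 6.3 kcal/mol. And where does the single point with the other basis set stand? With B3LYP-D3(BJ)/def2-SVP as the reference, B3LYP/6-31G(d)//B3LYP-D3(BJ)/def2-SVP gives a barrier, counted from the separated molecules, that is 5.4 kcal/mol higher, in electronic energy in the gas phase (this shift includes the effect of dropping the dispersion correction).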